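How high is the barrier for this gold step? We will get there, but start with the drawing and read it from the metal outward: `[Au+:1]<-1(<-[P:2](C(C)C)(C(C)C)C(C)C)<-[C:4](c2cccc(Nc3ccc(C(=O)c4ccccc4)c(c3)Cl)c2[NH2:3])#[C:5]1C>>[Au:1](<-[P:2](C(C)C)(C(C)C)C(C)C)[C:4]1=[C:5](C)[NH2+:3]c2c(cccc21)Nc1ccc(c(Cl)c1)C(=O)c1ccccc1`. An arrow shows a ligand atom that lends electrons to the metal, and arrows from neighbouring carbons stand together for one side-on hold. The source of the energies and structures is OrbMol v2, which is a neural network potential. What sits on the metal? At the start Au1 holds triisopropylphosphine. The other ligand on Au1 is the alkyne C4-C5, with a methyl group on C5 and a benzene ring on C4. On that ring, the carbon next to the one holding C4 carries the amino group N3. The carbon after it carries a nitrogen that links to a second benzene ring, and this second ring holds a chlorine and a benzoyl group. What happens here is the attack of an ortho heteroatom on an aryl alkyne bound to gold. Which atoms move? In the drawing C5-N3 forms, and Au1-C5 breaks.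

Now compare the far side of the drawing. A five-membered ring holds C4, C5, N3 and the benzene carbons between them. C5 keeps its methyl group, Au1 stays on C4 and keeps P2, and N3 now sits in the ring and carries the positive sign. The chlorine, the benzoyl group and the linking nitrogen stay in the same places on both sides. The whole holds one positive charge in all, with no counterion. The drawing leaves the shape along the way open, and the energies too; take them in turn.

How far has the new bond come at the transition state? C5-N3 passes from 2.32 Å at the transition state to 1.51 Å at the end. And how does the gold let go? Au1-C5 is 2.28 Å at the start, 2.69 Å at the transition state and 3.06 Å at the end. Au1-C4 moves from 2.31 Å through 2.11 Å in the transition structure to 2.07 Å. Does the alkyne stretch early? C4-C5 measures 1.26 Å at the saddle point, against 1.23 Å at the start and 1.34 Å at the end. How does the metal swing around C4? The angle Au1-C4-C5 moves from 73° at the start to 103° in the transition state and to 126° at the end. Does the phosphine stay in line with C4? At the transition state the angle P2-Au1-C4 is 176°, at the end 179°.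

Now for your question. OrbMol v2 was fitted to ωB97M-V/def2-TZVPD, and a small network taught at that level on similar steps corrected the electronic energies. The electronic energies hold no zero-point energy. The zero is the first minimum, with gas-phase electronic energy. The answer is a climb of 15.1 kcal/mol to the saddle point. The barrier is that of one starting conformer. The second minimum sits 8.1 kcal/mol below the first. That leaves 23.2 kcal/mol for the reverse step. Just this step of the cycle was computed.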